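`Nc1c[nH:8][cH:4][cH:5]1`

Two bonds carry this step as drawn: C4-H4 breaks and N8-H4 forms. In the reactant `Nc1c[nH:8][cH:4][cH:5]1`, H4 stands on C4, the ring carbon bonded directly to the ring nitrogen N8, which already bears one hydrogen of its own. In the product `NC1=C[NH2+:8][C-:4]=[CH:5]1`, H4 has passed to that neighbouring atom, so that N8 holds two hydrogens and a formal positive charge, while C4 has no hydrogen left and is drawn with a formal negative charge. The amino group keeps its place on the ring, and the five-membered ring itself stays closed throughout. The hydrogen moves between two atoms that are directly bonded, so the reacting atoms N8, C4 and H4 form a ring of three atoms at the saddle point.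

The whole reaction reads `Nc1c[nH:8][cH:4][cH:5]1>>NC1=C[NH2+:8][C-:4]=[CH:5]1`. The saddle point and the minima on both sides were optimised at B3LYP-D3(BJ)/def2-SVP, and the other levels discussed below are single points on those structures. Two questions are then open. How high is the climb to a saddle point of this shape, leading to a product with separated formal charges? And how much does that number move when the level of theory is changed?

A convention comes before any energy: unless something else is named, an energy here is an electronic energy at B3LYP-D3(BJ)/def2-SVP in the gas phase, and a barrier is counted from the minimum at the reactant end of the path. For the hydrogen shift the calculation gives a barrier of 86.4 kcal/mol in electronic energy above the minimum at the reactant end of the path at B3LYP-D3(BJ)/def2-SVP in the gas phase. For the step as a whole the calculation gives a reaction energy of 72.3 kcal/mol in electronic energy between the minima at the two ends of the path at B3LYP-D3(BJ)/def2-SVP in the gas phase.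

The nearest variation keeps functional and basis set and leaves out the dispersion term. There the calculation gives a barrier of 86.7 kcal/mol in electronic energy above the minimum at the reactant end of the path at B3LYP/def2-SVP//B3LYP-D3(BJ)/def2-SVP in the gas phase, along with a reaction energy of 72.7 kcal/mol in electronic energy between the minima at the two ends of the path at B3LYP/def2-SVP//B3LYP-D3(BJ)/def2-SVP in the gas phase. As for the correction itself, at B3LYP-D3(BJ)/def2-SVP, in electronic energy, the D3(BJ) dispersion term moves the barrier, counted from the minimum at the reactant end of the path, by 0.3 kcal/mol, which counts as about the same.

The remaining variation changes both the functional and the basis set. The calculation then gives a barrier of 85.0 kcal/mol in electronic energy above the minimum at the reactant end of the path at M06-2X/def2-TZVP//B3LYP-D3(BJ)/def2-SVP in the gas phase, and with it a reaction energy of 69.6 kcal/mol in electronic energy between the minima at the two ends of the path at M06-2X/def2-TZVP//B3LYP-D3(BJ)/def2-SVP in the gas phase. Set against the level of the geometry, going from B3LYP-D3(BJ)/def2-SVP to M06-2X/def2-TZVP//B3LYP-D3(BJ)/def2-SVP, in electronic energy in the gas phase, lowers the barrier, counted from the minimum at the reactant end of the path, by 1.4 kcal/mol.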